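The bonds to be made and broken can be read off `Fc1ccccc1[C:2]#[N+:5][S-:3].FC(F)[C:9]#[CH:7]>>Fc1ccccc1-[c:2]1[n:5][s:3][cH:7][c:9]1C(F)F`. Two bonds form, C2-C9 and S3-C7, and every atom of both reactants reappears in the product. Nothing between the reacting atoms has to break outright: C2-N5 and C9-C7, each drawn as a triple bond in its reactant, lose order and stand as ring bonds in the product. The nitrogen-sulfur bond is present on both sides of the arrow.

Take the reactant that carries the formal charges. `Fc1ccccc1[C:2]#[N+:5][S-:3]` is a nitrile sulfide, a chain of three atoms, C2, N5 and S3, with a formal positive charge on N5, a formal negative charge on S3 and the ortho-fluorophenyl group on C2. The other reactant, `[CH:7]#[C:9]C(F)F`, is a terminal alkyne: C7 carries the hydrogen and C9 carries the difluoromethyl group. C2 and S3 stand at the ends of the chain, and C7 and C9 are the two alkyne carbons, so joining them closes a ring. The product `Fc1ccccc1-[c:2]1[n:5][s:3][cH:7][c:9]1C(F)F` is an isothiazole with a five-membered ring; read around it, the atoms run C2, N5, S3, C7, C9 and back to C2. It is neutral as drawn. Two orientations of the alkyne can be drawn. The one in this step joins C9 to C2, so the difluoromethyl group ends up on the ring carbon beside the one bearing the aryl group, and C7 with its hydrogen stands beside S3. Both substituents stay on the carbons where they are drawn.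

Each number in a solvent rests on single points at the gas-phase geometries, in electronic energy at B3LYP-D3(BJ)/def2-SVP, and is set against the gas phase; the barrier is counted from the complex of the two partners; up to 0.5 kcal/mol counts as about the same. For this step the calculation gives a barrier of 12.8 kcal/mol in the gas phase. Acetonitrile raises the barrier by 0.8 kcal/mol in the conductor-like model and raises it by 1.1 kcal/mol in SMD. Toluene raises the barrier by 0.3 kcal/mol in the conductor-like model and raises it by 0.9 kcal/mol in SMD: the first counts as about the same as in the gas phase. Between the two solvents in the conductor-like model the barrier differs by 0.5 kcal/mol, which counts as about the same. By charge is meant the IAO charge. The labelled atoms are C2, the carbon bearing the aryl group, N5 and S3 of the nitrile sulfide, and C7 and C9 of the alkyne; at them C2-C9 and S3-C7 form, while C2-N5 and C9-C7 lose order. At the transition state the labelled atoms bear 0.11 e more charge, signs aside, than at the reactant end of the path. In every 100 steps computed alike whose labelled atoms bear over 0.10 e more charge, signs aside, at the transition state, acetonitrile in the conductor-like model lowers the barrier in 64, raises it in 16 and leaves it about the same in 20: this step belongs to the 16 with the higher barrier; in SMD acetonitrile raises this step's barrier.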